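`CN(C)C(=O)[N-:1]/[N+:8](C)=[N:6]/C.FC(F)(F)[C:2]#[CH:3]`

Ring of five atoms: N1, N8, N6, C3, C2. All the bonds that change in this step lie on that ring, so these five atoms are the ones to keep track of. The reaction as drawn:

`CN(C)C(=O)[N-:1]/[N+:8](C)=[N:6]/C.FC(F)(F)[C:2]#[CH:3]>>CN(C)C(=O)[N:1]1[N:8](C)[N:6](C)[CH:3]=[C:2]1C(F)(F)F`

The step drawn here, read from left to right, is a 1,3-dipolar cycloaddition of an azimine to an alkyne.

Left side, the nitrogen partner, `C/[N:6]=[N+:8](\C)[N-:1]C(=O)N(C)C`. This is a chain of three nitrogens. N1 carries the dimethylamide group through its carbonyl carbon and has a formal negative charge. N8, in the middle, carries a methyl group and has a formal positive charge. N6 carries a methyl group too and is drawn with a double bond to N8. The other partner, `[CH:3]#[C:2]C(F)(F)F`, has just two carbons to look at: C2 carries the trifluoromethyl group, C3 carries a hydrogen, and a triple bond joins them.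

Right side, `CN(C)C(=O)[N:1]1[C:2](C(F)(F)F)=[CH:3][N:6](C)[N:8]1C`. This has a five-membered ring and no formal charges. N1 is bonded to C2 and N6 is bonded to C3, so each end of the nitrogen chain has picked up one alkyne carbon and the ring is closed. The trifluoromethyl group therefore sits on the ring carbon next to N1, which still has its dimethylamide group, while the ring carbon with the hydrogen sits next to N6. Two bonds form, N6-C3 and N1-C2. N6-N8 drops to a single bond. C3-C2 is drawn triple on the left and double on the right.

What is open? How high is the barrier? Where on the path does the transition state lie? How many stages does the path have? Do N6-C3 and N1-C2 change together or one after the other?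

Conventions before any numbers. For the energies in these notes, the level is B3LYP-D3(BJ)/def2-SVP in the gas phase and the energies are given in electronic energy, unless something else is named; a barrier is counted from the complex of the two partners. For the bonds, the charges are IAO charges and the bond orders are of Wiberg's kind, in the IAO basis.

Begin near the start of the stretch and read off the two distances, N6 to C3 and N1 to C2, with their bond orders. 1% into the stretch of the path in which the bonds change, the electronic energy at B3LYP-D3(BJ)/def2-SVP in the gas phase stands at 6.5 kcal/mol above the complex of the two partners; N6-C3 is 2.51 Å long (bond order 0.08), N1-C2 is 2.69 Å long (0.05).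

Next on the list is the top of the energy profile. The transition state lies at 40% of the stretch of the path in which the bonds change. What do the same two distances look like at that saddle point? 40% into the stretch of the path in which the bonds change, the electronic energy at B3LYP-D3(BJ)/def2-SVP in the gas phase stands at 13.3 kcal/mol above the complex of the two partners; N6-C3 is 1.98 Å long (bond order 0.42), N1-C2 is 2.32 Å long (0.24). For the height, the calculation has a barrier in electronic energy above the complex of the two partners at B3LYP-D3(BJ)/def2-SVP in the gas phase that comes to 13.3 kcal/mol. Right beside it goes a barrier in electronic energy above the complex of the two partners at ωB97M-V/def2-TZVP//B3LYP-D3(BJ)/def2-SVP in the gas phase that comes to 16.8 kcal/mol.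

How does that position read in terms of the bonds? Judged by how far the bond changes have come, the transition state is early. And the number of stages? The path has a single stage.

Now the question of sequence, taken one new bond at a time. N6-C3 is half changed at 48% of the stretch of the path in which the bonds change. N1-C2 is half changed at 64% of that stretch.

Then the other edge of the stretch, with the same two distances to read again. 99% into the stretch of the path in which the bonds change, the electronic energy at B3LYP-D3(BJ)/def2-SVP in the gas phase stands at 31.0 kcal/mol below the complex of the two partners; N6-C3 is 1.40 Å long (bond order 1.14), N1-C2 is 1.57 Å long (0.93). The point at 99% of that stretch is not the path's end: its energy stands 16.8 kcal/mol above the minimum at the product end of the path. The step as a whole comes with a reaction energy in electronic energy between the minima at the two ends of the path at B3LYP-D3(BJ)/def2-SVP in the gas phase that comes to -47.8 kcal/mol.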